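The question is how high the barrier of this allyl step is, and how its figure moves when the level of theory is varied.

The reaction as drawn is `Fc1c(F)c(F)c(C[N+:6]([B-:8](F)(F)[CH2:9][CH:4]=[CH2:3])=[CH2:7])c(F)c1F>>Fc1c(F)c(F)c(C[N:6]([B:8](F)F)[CH2:7][CH2:3][CH:4]=[CH2:9])c(F)c1F`. On the left, N6 carries a pentafluorobenzyl group and a formal positive charge. It is double-bonded to the methylene carbon C7 and single-bonded to B8. B8 carries a formal negative charge and two fluorines, and it holds the allyl chain through C9. C9 is joined to C4, and C4 is double-bonded to the terminal carbon C3. On the right, the formal charges are gone, B8 keeps its two fluorines and N6, and the chain runs from C7 through C3 and C4 to C9.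

The step drawn here, read from left to right, is a transfer of the allyl group from boron to the imine carbon within the adduct of an allylborane with an imine, over a ring of six, giving an aminoborane. Reading the two sides against each other, C3-C7 forms and C9-B8 breaks. C3-C4 drops to a single bond, C4-C9 rises to a double bond, and N6-C7 drops to a single bond. In the optimised saddle point, the six atoms of the ring lie roughly as in the boat form of cyclohexane.

How high does that saddle point stand, and how does its figure vary from one level to another? Energies are given in electronic energy at ωB97M-V/def2-TZVP//B3LYP-D3(BJ)/def2-SVP in the gas phase and a barrier is counted from the minimum at the reactant end of the path, unless something else is named. For this step, the calculation arrives at a barrier of 13.7 kcal/mol above the minimum at the reactant end of the path, in electronic energy at ωB97M-V/def2-TZVP//B3LYP-D3(BJ)/def2-SVP in the gas phase.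

Other figures stand beside it for the same saddle point. What does each level return? Level after level on the same structures (the saddle point and the minima on both sides, from B3LYP-D3(BJ)/def2-SVP), the barrier in electronic energy above the minimum at the reactant end of the path in the gas phase reads 9.9 kcal/mol at B3LYP-D3(BJ)/def2-SVP, 11.1 kcal/mol at B3LYP-D3(BJ)/def2-TZVP, 8.1 kcal/mol at PBE0-D3(BJ)/def2-SVP, 12.4 kcal/mol at ωB97X-D/def2-SVP and 13.7 kcal/mol at ωB97M-V/def2-TZVP.

Each shift can also be stated against the level that produced the geometries. The first concerns the basis set: with B3LYP-D3(BJ)/def2-SVP as the reference, B3LYP-D3(BJ)/def2-TZVP//B3LYP-D3(BJ)/def2-SVP gives a barrier, counted from the minimum at the reactant end of the path, that is 1.2 kcal/mol higher, in electronic energy in the gas phase. Another functional brings the next shift: with B3LYP-D3(BJ)/def2-SVP as the reference, PBE0-D3(BJ)/def2-SVP//B3LYP-D3(BJ)/def2-SVP gives a barrier, counted from the minimum at the reactant end of the path, that is 1.8 kcal/mol lower, in electronic energy in the gas phase. The remaining functional gives this comparison: with B3LYP-D3(BJ)/def2-SVP as the reference, ωB97X-D/def2-SVP//B3LYP-D3(BJ)/def2-SVP gives a barrier, counted from the minimum at the reactant end of the path, that is 2.5 kcal/mol higher, in electronic energy in the gas phase.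

Where does the step lead? The path ends at the aminoborane `C=CCCN(Cc1c(F)c(F)c(F)c(F)c1F)B(F)F`. The step shows a -24.3 kcal/mol reaction energy between the minima at the two ends of the path, in electronic energy at B3LYP-D3(BJ)/def2-SVP in the gas phase. The step carries a -24.7 kcal/mol reaction energy between the minima at the two ends of the path, in electronic energy at ωB97M-V/def2-TZVP//B3LYP-D3(BJ)/def2-SVP in the gas phase.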